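The bonds to be made in `C[N:5]=[N+:8]=[N-:4].CC[C:3]#[C:1]C(=O)OC>>CC[c:3]1[n:5](C)[n:8][n:4][c:1]1C(=O)OC` are N5-C3 and N4-C1. The step drawn here, read from left to right, is a 1,3-dipolar cycloaddition of an azide to an alkyne. The azide `C[N:5]=[N+:8]=[N-:4]` is methyl azide, a chain of three nitrogen atoms. N5 carries the methyl group and is joined to the middle nitrogen N8, which bears the formal positive charge; N8 is joined in turn to the terminal N4, which bears the formal negative charge. The alkyne `CC[C:3]#[C:1]C(=O)OC` has two different ends: C3 carries an ethyl group, and C1 carries the methyl ester group through its carbonyl carbon. The new N5-C3 bond joins the methylated nitrogen to the ethyl-bearing carbon, and the new N4-C1 bond joins the terminal nitrogen to the ester-bearing carbon. N5-N8, drawn double in the azide, and C3-C1, drawn triple in the alkyne, are ring bonds in the product `CC[c:3]1[c:1](C(=O)OC)[n:4][n:8][n:5]1C`, a triazole with the five ring atoms C3, N5, N8, N4 and C1. There the methyl group on N5 and the ethyl group on C3 stand on neighbouring ring atoms, and the ester-bearing C1 is bonded to C3. N8 and N4 bear no substituent, and the product is drawn with no formal charges. One level serves throughout, B3LYP-D3(BJ)/def2-SVP, and the energies are electronic; barriers are heights above the separated molecules; the structures are the gas-phase ones throughout, and a solvent model is laid on them in single-point calculations. From a conductor-like polarizable continuum model of acetonitrile to the SMD (solvation model based on density) continuum model of acetonitrile this step's barrier goes from 13.6 kcal/mol to 13.0 kcal/mol; that makes a shift of -0.6 kcal/mol. Taking the 465 counted steps of the class together, the median shift of the barrier is -1.1 kcal/mol; eight of ten lie between -1.3 kcal/mol and -0.8 kcal/mol; this step is one of the counted; it lies above that span. With a further step of the class in view, its barrier in the conductor-like model of acetonitrile less 1.1 kcal/mol stands for the one in the SMD model of acetonitrile, in most cases within 0.3 kcal/mol (so far does the span reach from its median); the margin is on the shift alone, not on how true either model is. For the step at hand, 13.6 kcal/mol less 1.1 kcal/mol gives 12.5 kcal/mol, and the calculation in the SMD model of acetonitrile has 13.0 kcal/mol, a distance of 0.5 kcal/mol, outside the margin; with nothing taken off the gap would be 0.6 kcal/mol.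

How often such an estimate holds was counted on some computed cases of the class; for further cases it may hold less often.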